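What margin should I keep on the barrier of a step like this one?

Let us start with the groups on the reacting atoms in the drawing, `C[C:8](=[O:3])[N:4](C)[C:6](N)=O>>C/[C:8]([O:3][C:6](N)=O)=[N:4]\C`: N4 carries a methyl group and two carbonyl carbons, C6 and C8. What changes in this step is this: a carbon-oxygen bond forms, a carbon-nitrogen bond breaks, a carbon-nitrogen single bond becomes a double bond and a carbon-oxygen double bond becomes a single bond; the class of this step holds steps that start from one molecule, taken from two public data sets and computed anew, that share one pattern of such changes with it. The sorting looks at the changing bonds and at which of them share an atom, at nothing beyond in the molecule; the members hold up to 10 non-hydrogen atoms.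

The reactant is a urea with an acetyl group on one of its nitrogens. C8 is the acetyl carbon: it bears a methyl group and is double-bonded to O3. C6 is the urea carbonyl carbon: it bears a terminal amino group and its own carbonyl oxygen. One molecule reacts, with no partner. The C6-O3 bond forms between the acetyl oxygen and the urea carbonyl carbon. The N4-C6 bond breaks, and the carbonyl unit around C6 ends up on oxygen where it stood on nitrogen. N4-C8 rises to a double bond, and C8-O3 drops to a single bond. At the saddle point, the reacting atoms O3, C8, N4 and C6 form a ring of four atoms. In the product, O3 bridges C8 and C6, and N4 is an imine nitrogen bearing its methyl group.

B3LYP-D3(BJ)/def2-SVP, gas phase, for energies, geometries and harmonic frequencies alike; in this class one molecule passes through the saddle point, and both barriers count from the minimum at the reactant end of the path. Vibrations keep half a quantum each even at absolute zero: the zero-point energy; its change on the way to the saddle point goes into the barrier. -2.4 kcal/mol: that is the correction of this step, whose barrier is 49.6 kcal/mol in electronic energy and 47.2 kcal/mol with zero-point energy. Over 111 counted steps of the class: a median correction of -2.5 kcal/mol, -2.8 kcal/mol to -1.6 kcal/mol for four in five; this step's correction lies inside that range. An estimate for a further step of the class: its electronic barrier with 2.5 kcal/mol taken off, give or take 0.9 kcal/mol; at least four counted steps in five bear that out. Checked on this step itself: 47.1 kcal/mol from the rule, 47.2 kcal/mol from the calculation, a distance of 0.1 kcal/mol, inside the margin.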